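`COC(=O)[C:8](/[CH:3]=[N:6]/c1ccc(OC)cc1)=[N+:9]=[N-:7]`

The bonds to sort out are N6-N7, C3-C8 and N6-C3, all in `COC(=O)[C:8](/[CH:3]=[N:6]/c1ccc(OC)cc1)=[N+:9]=[N-:7]>>COC(=O)[c:8]1[cH:3][n:6](-c2ccc(OC)cc2)[n:7][n:9]1`. As drawn, from left to right, this step is a ring closure of an alpha-diazoimine to a 1,2,3-triazole. On the left stands an open-chain molecule, a methyl ester whose alpha carbon, C8, is also the diazo carbon. The diazo group runs from C8 through N9 to the end nitrogen N7, drawn with a formal positive charge on N9 and a formal negative charge on N7. C8 also bears the imine carbon C3, which carries one hydrogen and a double bond to N6. The imine nitrogen N6 bears a para-methoxyphenyl group. On the right stands a five-membered ring of two carbons and three nitrogens, the triazole, drawn with no formal charges. Left and right hold the same atoms, so the two molecules are isomers. The new bond is N6-N7: the end nitrogen of the diazo group closes onto the imine nitrogen, and that bond completes the ring. No bond between two atoms is gone on the product side. Written with alternating single and double bonds, the ring shows three further changes: N6-C3 and C8-N9 each drop to a single bond, and C3-C8 rises to a double bond. In the product the ester group on C8 and the para-methoxyphenyl group on N6 stand on ring atoms with C3 between them. Neither N7 nor N9 carries a substituent. The class is one in which one molecule becomes another; each reaction energy is the difference between the reactant and the product, each at its lowest located minimum: what the product side has, less what the reactant side has; everything here is at B3LYP-D3(BJ)/def2-SVP in the gas phase, the geometries and harmonic frequencies too. In electronic energy the reaction energy is -14.5 kcal/mol, with zero-point energy -12.6 kcal/mol: this step's correction comes to +1.9 kcal/mol. Every vibration keeps some energy even at absolute zero, its zero-point energy; the number of molecules stays the same, so no free motion is traded for vibration: the correction comes from vibrations that have grown stiffer or softer. Across all classes, over 14,077 computed steps in which one molecule becomes another (none larger than 26 non-hydrogen atoms), 0.0 kcal/mol is the median correction, and from -0.9 kcal/mol to +1.8 kcal/mol lie four in five; for a step whose class is not counted, that gives: the electronic reaction energy as it stands, margin 1.8 kcal/mol. Among 92 counted steps of this class the median correction is +2.1 kcal/mol; +1.8 kcal/mol to +2.5 kcal/mol holds four in five; this step lies inside that range. Knowing the class sharpens the estimate: add 2.1 kcal/mol to the electronic reaction energy of a further step to reach the one with zero-point energy, margin 0.4 kcal/mol, that range's farthest reach from its median; a margin here is on the correction alone, not on the reaction energy's own accuracy. Here the rule by the count of molecules leaves -14.5 kcal/mol as it stands, and the calculation gives -12.6 kcal/mol: a gap of 1.9 kcal/mol, outside that rule's margin of 1.8 kcal/mol. With the class known, -14.5 kcal/mol plus 2.1 kcal/mol comes to -12.4 kcal/mol, which leaves 0.2 kcal/mol to the computed -12.6 kcal/mol, inside the class's margin of 0.4 kcal/mol; of the two the class's rule lands nearer.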